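Which bonds change when this alkene meets this peracid, and what stands on each side of the step?

Begin at the double bond of the alkene `CCC/[CH:9]=[CH:6]/C`: C9 bears a propyl group and C6 a methyl group, each of the two carbons also bears one hydrogen, and the propyl and methyl groups are drawn trans to each other. In the peracid `C[C:4](=[O:7])[O:2][OH:10]`, C4 is double-bonded to O7 and single-bonded to O2, O2 is joined to O10, and O10 carries H10. On the product side stand `CCC[C@H:9]1[C@H:6](C)[O:10]1`, an epoxide, which is a three-membered ring of two carbons and one oxygen, and `C[C:4]([OH:7])=[O:2]`, which is acetic acid.

The step drawn here, read from left to right, is an epoxidation of an alkene by a peracid (the Prilezhaev reaction).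

Three bonds are new on the product side: C6-O10 and C9-O10 close the ring, and H10-O7 is the new bond of the acid's hydroxyl group. Two bonds are gone: O10-O2 breaks, and O10-H10 breaks as well. The ring oxygen is O10, the atom that carried H10 in the peracid, and the former H10 now stands on O7. Between the two ring carbons, C6-C9 drops to a single bond. In the acid, C4-O7 drops to a single bond and O2-C4 rises to a double bond, and O2 is now the carbonyl oxygen.

Both reaction energies are taken between the separate, relaxed molecules of the two sides, the reactant side's energy being taken off the product side's; a single level serves throughout, B3LYP-D3(BJ)/def2-SVP in the gas phase, for geometries and harmonic frequencies too; throughout this class two molecules become two others. In electronic energy the reaction energy is -50.4 kcal/mol, with zero-point energy -48.8 kcal/mol: this step's correction comes to +1.6 kcal/mol. The correction is a change in zero-point energy, the energy that every vibration keeps even at absolute zero: the product side's less the reactant side's. Over all 2,071 computed steps in which two molecules become two others, whatever their class, none larger than 23 non-hydrogen atoms, the median of the corrections is +1.2 kcal/mol and four in five fall between -0.2 kcal/mol and +1.8 kcal/mol; for a similar step of a class not counted here: add 1.2 kcal/mol to its electronic reaction energy; margin 1.4 kcal/mol. A step run backwards has the opposite correction, though, so that estimate holds only for steps like those counted. +1.4 kcal/mol is the median correction of 503 counted steps of this one class; four in five of them lie from +1.0 kcal/mol to +1.7 kcal/mol; the step told here stands inside that range. The reaction energy with zero-point energy of a further step of this class is estimated by its electronic reaction energy plus 1.4 kcal/mol, the margin being 0.4 kcal/mol (how far that range reaches from its median); the two margins come from how far the corrections scatter; the error of the level itself is in neither. For this step the count of molecules alone leads to -49.2 kcal/mol, the calculation to -48.8 kcal/mol: a gap of 0.4 kcal/mol, inside the count's margin of 1.4 kcal/mol. With the class known, -50.4 kcal/mol plus 1.4 kcal/mol comes to -49.0 kcal/mol, which leaves 0.2 kcal/mol to the computed -48.8 kcal/mol, inside the class's margin of 0.4 kcal/mol; on this step the class's rule is the closer of the two.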